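How far along its path does the saddle point of `O=[C:6]=[CH:5]Cl.C1C[CH:7]=[CH:4]1>>O=[C:6]1[C@@H:5](Cl)[C@@H:7]2CC[C@H:4]12` lie, how does that go with the reaction energy inside its class and from class to class, and does this step go with its class? Two bonds have to be made, C5-C7 and C6-C4. C5-C6 drops to a single bond, and C4-C7 drops to a single bond.

The step drawn here, read from left to right, is a [2+2] cycloaddition of a ketene with an alkene to a cyclobutanone.

The ketene `O=[C:6]=[CH:5]Cl` has its backbone running from the oxygen through C6 to C5, with a double bond on each side of C6. C5 carries one chlorine and one hydrogen, and C6 carries neither: its only neighbours are the oxygen and C5. The alkene `[CH:7]1=[CH:4]CC1` is a four-membered carbon ring. C4 and C7 are the two carbons of its double bond, each of them carries one hydrogen, and each is bonded to a methylene group. These two methylene groups are bonded to each other, so the ring is closed by a chain of two saturated carbons. No other group stands on either alkene carbon.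

The new connections join C5 to C7 and C6 to C4, so the carbon bearing chlorine meets one alkene carbon and the carbon bearing oxygen meets the other. In the product `O=[C:6]1[C@@H:5](Cl)[C@@H:7]2CC[C@H:4]12`, C6, C5, C7 and C4 make up a four-membered ring, the cyclobutanone, with the oxygen still double-bonded to C6. C4-C7 is the edge which this ring shares with a second four-membered ring, the one holding the two methylene groups. C5 keeps its chlorine and its hydrogen and now has C6 and C7 as neighbours. C7 and C4 each keep their hydrogen and their methylene group. C6 stands between C5 and C4 and bears no hydrogen. C5, C7 and C4 are each drawn with a fixed configuration.

Counted from the complex of the two partners, the energies are electronic, at B3LYP-D3(BJ)/def2-SVP in the gas phase; how far a bond has come is measured by the share made of its change in Wiberg bond order from end to end of the path. The barrier comes to 17.4 kcal/mol, the reaction energy to -33.1 kcal/mol. The saddle point has C5-C7 at 2.65 Å (bond order 0.23) and C6-C4 at 1.78 Å (bond order 0.57). On the mean the two forming bonds have come 41% of their way at the saddle point; the 53 steps of its class computed alike show a median of 41%, eight of ten between 26% and 49%: this step lies inside that span. Of these steps the half with a reaction energy of -28.4 kcal/mol or under has its saddle points at a median of 30%, the other half at 47%: in this class the bonds have come less far at the saddle points of the more downhill steps; this step is of the more downhill half. Its class beside two others computed alike, in the order of their median reaction energies; each gives that median and the median of how far the bonds have come at the saddle points: an allylboration of an aldehyde, 67 steps: -36.4 kcal/mol, 38%; this step's class, 53 steps: -28.4 kcal/mol, 41%; an electrocyclic ring opening of a cyclobutenone to a vinylketene, 632 steps: -1.5 kcal/mol, 59%. Of every 100 steps of this step's class 0 have the bond in C5-C7's place further along at the saddle point, 100 the one in C6-C4's place, and in 0 the two are level or no call can be made; in this step C6-C4 is the further along. A next step of this step's class has 15 points to allow for around the class's median: eight of ten or more of its steps keep within that; less far the more downhill that next step is.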